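`C[C:7]1=[CH:9][CH:10]=[C:5](c2ccccc2)[CH2:6][S:4](=O)(=O)[CH2:2]1>>C[C:7](/[CH:9]=[CH:10]\[C:5](c1ccccc1)=[CH2:6])=[CH2:2].O=[S:4]=O`

`C[C:7]1=[CH:9][CH:10]=[C:5](c2cc(F)cc(F)c2)[CH2:6][S:4](=O)(=O)[CH2:2]1>>C[C:7](/[CH:9]=[CH:10]\[C:5](c1cc(F)cc(F)c1)=[CH2:6])=[CH2:2].O=[S:4]=O`

The two reactions drawn here belong to one class: read from left to right, each is a cheletropic loss of sulfur dioxide from a 2,7-dihydrothiepine 1,1-dioxide to a hexa-1,3,5-triene whose middle double bond is cis along the chain.

Same in the phenyl member and the 3,5-difluorophenyl member: the ring and every bond change in it. Each starting molecule is a seven-membered ring with one sulfur and six carbons. Walk round it from the sulfur: S4 carries two oxygens and is bonded to the methylene carbons C2 and C6. C2 is joined to C7, which bears a methyl group and is double-bonded to C9. C9 is singly bonded to C10, C10 is double-bonded to C5, and C5 closes back through C6.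

Bonds as drawn, once for both members: C6-S4 breaks and C2-S4 breaks, so the ring opens and the sulfur leaves with its two oxygens. C6-C5 rises to a double bond, C10-C9 rises to a double bond and C7-C2 rises to a double bond. C5-C10 drops to a single bond and C9-C7 drops to a single bond.

The one change is the group on C5: phenyl in the phenyl member, 3,5-difluorophenyl in the 3,5-difluorophenyl member. C5 is next to C6, an atom that loses its bond to S4. The two fluorines stand on the aryl ring, away from the reacting atoms.

Products in both: sulfur dioxide and an open triene chain running C2, C7, C9, C10, C5, C6, with methylene ends at C2 and C6, the methyl group on C7 and the aryl group on C5.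

At 1.0 kcal/mol or less a gap counts as too close to call; the kind of energy and the medium stay the same throughout: electronic energy, in the gas phase; both members' barriers are counted from the reactant at its lowest located minimum; one set of geometries, from B3LYP-D3(BJ)/def2-SVP, serves both levels.

At B3LYP-D3(BJ)/def2-SVP the calculation gives 23.2 kcal/mol for the phenyl member and 22.7 kcal/mol for the 3,5-difluorophenyl member, a gap of 0.5 kcal/mol: too close to call.

At ωB97M-V/def2-TZVP one finds a barrier of 39.6 kcal/mol for the phenyl member and of 38.5 kcal/mol for the 3,5-difluorophenyl member: the two lie 1.1 kcal/mol apart, and the 3,5-difluorophenyl member has the lower barrier.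

With the change of level the phenyl member's barrier moves by +16.4 kcal/mol and the 3,5-difluorophenyl member's by +15.8 kcal/mol; with its sign, as the 3,5-difluorophenyl member's barrier less the phenyl member's, the gap reads -0.5 kcal/mol and then -1.1 kcal/mol: a move of 0.6 kcal/mol.

Across 128 counted pairs of 92 reactions in this class, the same change of level moves a barrier by 17.0 kcal/mol in the median and a pair's gap by 0.4 kcal/mol, sizes without sign; eight of ten gaps move by 0.6 kcal/mol or less; where the gap is called at B3LYP-D3(BJ)/def2-SVP, in 67 pairs, the order holds at ωB97M-V/def2-TZVP in 59, turns in none and is too close to call in 8; this pair is one of those counted.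

When a further pair of the class is taken up, the gap at ωB97M-V/def2-TZVP is estimated as the gap at B3LYP-D3(BJ)/def2-SVP, plus or minus 0.6 kcal/mol in eight cases of ten; the barriers themselves move at least twice as far: 17.0 kcal/mol in the median against 0.4 kcal/mol; the 0.6 kcal/mol comes from the spread of the gaps' moves and holds nothing of the error of either level.

Here the gap moves by 0.6 kcal/mol and so lies within the 0.6 kcal/mol that eight of ten keep; the order of the two is too close to call at B3LYP-D3(BJ)/def2-SVP and called at ωB97M-V/def2-TZVP, with the 3,5-difluorophenyl member the lower.

How often such an estimate holds was counted on some computed cases of the class; for further cases it may hold less often.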